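All four paths begin from the same pair of molecules, `Br[c:9]1[cH:3][cH:7]o[cH:6]1` and `C[C:2](C=O)=[CH2:8]`, and each passes through one transition state in which the reacting atoms form a ring of six atoms, with the aldehyde's carbonyl group s-cis to the reacting double bond beside it in every case. What has to be known at the outset is which atoms are in play. In the five-membered ring, C6 and C7 are the two carbons bonded to the ring oxygen; C6 is also bonded to C9, the carbon that bears the bromine, and C7 is also bonded to C3. In the second molecule, C2 carries the methyl and the aldehyde group, and C8 is the methylene end of the double bond. On every path C2-C8 drops to a single bond and C3-C9 rises to a double bond. Every product is a ring of six carbons bridged by the oxygen.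

Where, then, is the fork? It lies in which end of the double bond meets which ring carbon. On the para paths C7-C2 and C6-C8 form: `Br[c:9]1[cH:3][cH:7]o[cH:6]1.C[C:2](C=O)=[CH2:8]>>C[C@:2]1(C=O)[C@@H:7]2O[C@@H:6]([C:9](Br)=[CH:3]2)[CH2:8]1`. On the meta paths C7-C8 and C6-C2 form: `Br[c:9]1[cH:3][cH:7]o[cH:6]1.C[C:2](C=O)=[CH2:8]>>C[C@:2]1(C=O)[C@@H:6]2O[C@@H:7]([CH:3]=[C:9]2Br)[CH2:8]1`. Each pairing then goes by two names, endo and exo, with the same bonds. That gives four products: endo para `C[C@@]1(C=O)C[C@H]2O[C@@H]1C=C2Br`, endo meta `C[C@@]1(C=O)C[C@@H]2C=C(Br)[C@H]1O2`, exo para `C[C@@]1(C=O)C[C@@H]2O[C@H]1C=C2Br` and exo meta `C[C@]1(C=O)C[C@@H]2C=C(Br)[C@H]1O2`.

A sceptic wants the terms fixed before any bond is graded: charges are IAO charges and bond orders are Wiberg bond orders in the IAO basis, at B3LYP-D3(BJ)/def2-SVP. Three things are open. How far have the two new bonds come at each transition state? How high is each barrier above the common zero? Can the four barriers be told apart at all?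

Take the para pairing in its endo shape. The optimised structure has lengths of 2.61 Å for C7-C2 and 1.89 Å for C6-C8 at the transition state of the endo para path. A distance is one thing, a height another. For the heights, the level is ωB97M-V/def2-TZVP//B3LYP-D3(BJ)/def2-SVP in the gas phase and the energies are given in electronic energy, unless something else is named; a barrier is counted from the separated molecules. The calculation gives a barrier on the endo para path of 20.0 kcal/mol in electronic energy above the separated molecules at ωB97M-V/def2-TZVP//B3LYP-D3(BJ)/def2-SVP in the gas phase.

Does the other pairing open the same gap between its two bonds? Its endo saddle point has lengths of 1.88 Å for C7-C8 and 2.62 Å for C6-C2 at the transition state of the endo meta path. Its height comes as a barrier on the endo meta path of 21.2 kcal/mol in electronic energy above the separated molecules at ωB97M-V/def2-TZVP//B3LYP-D3(BJ)/def2-SVP in the gas phase.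

Now the exo shape of each pairing, para to begin with. The structure has lengths of 2.58 Å for C7-C2 and 1.88 Å for C6-C8 at the transition state of the exo para path. Next comes a barrier on the exo para path of 20.6 kcal/mol in electronic energy above the separated molecules at ωB97M-V/def2-TZVP//B3LYP-D3(BJ)/def2-SVP in the gas phase. The meta pairing in this shape shows lengths of 1.89 Å for C7-C8 and 2.54 Å for C6-C2 at the transition state of the exo meta path. With it goes a barrier on the exo meta path of 21.4 kcal/mol in electronic energy above the separated molecules at ωB97M-V/def2-TZVP//B3LYP-D3(BJ)/def2-SVP in the gas phase.

Can these four be told apart? Across the whole set the calculation has a range of 1.4 kcal/mol between the lowest and the highest value of the barrier in electronic energy above the separated molecules at ωB97M-V/def2-TZVP//B3LYP-D3(BJ)/def2-SVP in the gas phase in the series. Within the para pairing, the barrier in electronic energy above the separated molecules at ωB97M-V/def2-TZVP//B3LYP-D3(BJ)/def2-SVP in the gas phase of the endo para path and that of the exo para path lie 0.6 kcal/mol apart, which counts as about the same. The endo para path and the exo para path lie too close to name a winner. Within the meta pairing, the barrier in electronic energy above the separated molecules at ωB97M-V/def2-TZVP//B3LYP-D3(BJ)/def2-SVP in the gas phase on the exo meta path, 21.4 kcal/mol, and that on the endo meta path, 21.2 kcal/mol, are about the same. Between the pairings in the endo shape, from the endo para path to the endo meta path the barrier in electronic energy above the separated molecules at ωB97M-V/def2-TZVP//B3LYP-D3(BJ)/def2-SVP in the gas phase goes up by 1.2 kcal/mol, from 20.0 kcal/mol to 21.2 kcal/mol. Across both name and shape, from the endo para path to the exo meta path the barrier in electronic energy above the separated molecules at ωB97M-V/def2-TZVP//B3LYP-D3(BJ)/def2-SVP in the gas phase goes up by 1.4 kcal/mol, from 20.0 kcal/mol to 21.4 kcal/mol.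

What, then, can be said of the transition states themselves? Which new bond has come further on each path? For the para pairing, at the transition state of the endo para path, C6-C8 is further along than C7-C2, and C6-C8 is further along than C7-C2 at the transition state of the exo para path. For the meta pairing, C7-C8 is further along than C6-C2 at the transition state of the endo meta path, and C7-C8 is further along than C6-C2 at the transition state of the exo meta path.

What do the charges look like at the methylene end? In the endo shape the calculation has a charge of -0.24 e on C8 at the transition state of the endo para path and a charge of -0.24 e on C8 at the transition state of the endo meta path. In the exo shape there stand a charge of -0.25 e on C8 at the transition state of the exo para path and a charge of -0.25 e on C8 at the transition state of the exo meta path.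

Where does each saddle point stand between the two sides? In the calculation, the transition state is central in all four paths.

One question remains: how do the four products compare with their starting molecules? The answer comes in rising order of the reaction energy in electronic energy between the separate, relaxed molecules of the two sides at ωB97M-V/def2-TZVP//B3LYP-D3(BJ)/def2-SVP in the gas phase: the exo para path, -13.1 kcal/mol, and the exo meta path, -12.9 kcal/mol, and the endo meta path, -12.3 kcal/mol, and the endo para path, -12.2 kcal/mol, about the same.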